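`C[C:2](C)=[C:3]=O.CC(C)[C:8](C)=[C:5]=O`

Two methyl groups sit on C2 of the ketene `C[C:2](C)=[C:3]=O`, and C3, its neighbour, is double-bonded to oxygen. A methyl and an isopropyl group sit on C8 of the ketene `CC(C)[C:8](C)=[C:5]=O`, and its neighbour C5 is double-bonded to oxygen. The other side holds one molecule, `CC(C)[C@:8]1(C)[C:3](=O)[C:2](C)(C)[C:5]1=O`. The step drawn here, read from left to right, is a [2+2] cycloaddition of two ketenes to a cyclobutane-1,3-dione.

Two bonds form, and each joins the two ketenes. C2-C5 is a new bond: it links the carbon bearing the two methyl groups to the carbonyl carbon of the isopropyl-substituted ketene. C3-C8 is a new bond as well: it links the carbonyl carbon of the dimethyl-substituted ketene to the carbon bearing the methyl and the isopropyl group. Inside the ketene bearing two methyl groups, C2-C3 drops to a single bond, and inside its partner, C8-C5 drops to a single bond. C2 ends with four carbon neighbours: its two methyl groups, C3 and C5. C8 also ends with four carbon neighbours: its methyl group, its isopropyl group, C3 and C5. C3 and C5 each end with C2, C8 and their own oxygen as neighbours.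

A reaction energy is the difference between the separate, relaxed molecules of the two sides; both levels are run on one set of geometries, from B3LYP-D3(BJ)/def2-SVP; the comparison is of electronic energies in the gas phase. This step's reaction energy reads -33.7 kcal/mol at B3LYP-D3(BJ)/def2-SVP and -26.0 kcal/mol at B3LYP-D3(BJ)/def2-TZVP: the reaction energy shifts by +7.7 kcal/mol. In this class, with 52 steps counted, the shift has its median at +6.9 kcal/mol; +6.0 kcal/mol to +8.0 kcal/mol holds eight of ten; not among those counted, this step lies inside that span. With a further step of this class in hand, the reaction energy at B3LYP-D3(BJ)/def2-TZVP is estimated as the one at B3LYP-D3(BJ)/def2-SVP plus 6.9 kcal/mol, usually to within 1.1 kcal/mol, that span's farthest reach from its median; the margin tells how well the one level can stand in for the other in this class, not how accurate either is. Applied to this step, the rule turns -33.7 kcal/mol into -26.8 kcal/mol (plus 6.9 kcal/mol); at B3LYP-D3(BJ)/def2-TZVP the calculation gives -26.0 kcal/mol; 0.8 kcal/mol apart, inside the margin.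

How often such an estimate holds was counted on some computed cases of the class; for further cases it may hold less often.

With the geometries unchanged, a better level, ωB97M-V/def2-TZVP, gives this step a reaction energy of -34.0 kcal/mol.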